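Which groups sit on and next to the reacting atoms of `C=[C:8]1[O:5][C:2](=O)[C@@:7]1(C)C(=O)N(C)C>>C=[C:8]=[C:7](C)C(=O)N(C)C.O=[C:2]=[O:5]`?

As drawn, from left to right, this step is a loss of carbon dioxide from a 4-alkylidene beta-lactone to an allene.

What does the reactant carry at each of these atoms? Its ring has four atoms: C2, O5, C8 and C7. C7 is a quaternary ring carbon, bonded to C2 and C8 within the ring, and it bears a methyl group and a dimethylamide group attached through the amide carbonyl carbon. C2 is the ring carbonyl carbon, with its oxygen outside the ring, and it is bonded to O5. O5 joins C2 to C8, and C8 bears a methylene end through a double bond outside the ring.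

Which bonds break? Two ring bonds break: C7-C2 and O5-C8. The ring opens at both and the molecule parts into two products.

What is new in the products? In the allene `C=[C:8]=[C:7](C)C(=O)N(C)C`, C7-C8 rises to a double bond, and C8 now bears two double bonds, one to C7 and one to the methylene carbon. In carbon dioxide, `O=[C:2]=[O:5]`, C2-O5 rises to a double bond, and C2 now bears two double bonds to oxygen.

Measured from the reactant at its lowest located minimum, the two barriers share one level, B3LYP-D3(BJ)/def2-SVP in the gas phase, which also gave geometries and harmonic frequencies; in this class one molecule passes through the saddle point. At absolute zero the vibrations still hold energy, the zero-point energy; its change up to the saddle point corrects the electronic barrier.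

The electronic barrier of this step, 46.4 kcal/mol, becomes 43.3 kcal/mol with zero-point energy: the correction amounts to -3.1 kcal/mol. 60 steps of the class are counted: their median correction is -3.0 kcal/mol, and four of five run from -3.3 kcal/mol to -2.7 kcal/mol; this step's correction lies inside that range.

The rule to carry over: electronic barrier less 3.0 kcal/mol gives the barrier with zero-point energy, within 0.3 kcal/mol for at least four in five counted steps. 46.4 kcal/mol less 3.0 kcal/mol leaves 43.4 kcal/mol; computed: 43.3 kcal/mol; the gap, 0.1 kcal/mol, lies inside the margin.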